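`COC(OC)[C@@H:8]1[CH2:9][CH:3]=[N:5]1`

C9-C8 is the one bond that has to break in `COC(OC)[C@@H:8]1[CH2:9][CH:3]=[N:5]1>>COC(OC)/[CH:8]=[N:5]/[CH:3]=[CH2:9]`. Three more bonds change their order. C9-C3 rises to a double bond. N5-C8 rises to a double bond. C3-N5 drops to a single bond.

Let us walk round the reactant on the board, `COC(OC)[C@@H:8]1[CH2:9][CH:3]=[N:5]1`. It is a four-membered ring with one carbon-nitrogen double bond, and it carries a dimethoxymethyl group. Going round the ring we meet C8, C9, C3 and N5, and then we are back at C8. The dimethoxymethyl group stands on C8, and C8 is also the one stereocentre as drawn.

Now the other side of the arrow, `COC(OC)/[CH:8]=[N:5]/[CH:3]=[CH2:9]`. Here we have an open chain, with C9, C3, N5 and C8 in a row and the dimethoxymethyl group on C8. The chain carries two double bonds, C9-C3 and N5-C8, and the single bond C3-N5 links them.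

As drawn, from left to right, this step is a four-electron ring opening of a 1-azetine.

The four bonds on our list are C9-C8, C9-C3, N5-C8 and C3-N5, and to talk about them we need two conventions. The bond orders are of Wiberg's kind, in the IAO basis and the charges are IAO charges. The level is B3LYP-D3(BJ)/def2-SVP in the gas phase and the energies are given in electronic energy, unless something else is named; a barrier is counted from the minimum at the reactant end of the path.

We take C9-C8 as the bond to watch, and we stop on the climb. At 24% of the stretch of the path in which the bonds change the electronic energy at B3LYP-D3(BJ)/def2-SVP in the gas phase is 29.0 kcal/mol above the minimum at the reactant end of the path, with C9-C8 at 1.99 Å (bond order 0.78).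

Where does the transition state lie? The transition state lies at 39% of the stretch of the path in which the bonds change. And how far have the bond changes come there? Judged by how far the bond changes have come, the transition state is central.

How high does the saddle point stand? The calculation gives a barrier of 33.1 kcal/mol in electronic energy above the minimum at the reactant end of the path at B3LYP-D3(BJ)/def2-SVP in the gas phase. Right beside it stands a barrier of 35.7 kcal/mol in electronic energy above the minimum at the reactant end of the path at ωB97M-V/def2-TZVP//B3LYP-D3(BJ)/def2-SVP in the gas phase.

Where does the breaking bond reach the midpoint of its change? C9-C8 reaches half of its change at 42% of the stretch of the path in which the bonds change. In how many stages do the bonds change? Along the path the bonds change in one stage.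

Past the saddle point we look at C9-C8 again. At 51% of the stretch of the path in which the bonds change the electronic energy at B3LYP-D3(BJ)/def2-SVP in the gas phase is 30.7 kcal/mol above the minimum at the reactant end of the path, with C9-C8 at 2.21 Å (bond order 0.40). The point at 51% of that stretch is not the path's end: its energy stands 34.6 kcal/mol above the minimum at the product end of the path. The step has a reaction energy of -3.9 kcal/mol in electronic energy between the minima at the two ends of the path at B3LYP-D3(BJ)/def2-SVP in the gas phase.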